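Let us start with what is drawn on the board. The ethyl member is `CC/[CH:2]=[N+:4](/C)[CH2-:5].C[C:3](CO)=[CH2:9]>>CC[C@@H:2]1[N:4](C)[CH2:5][C@:3](C)(CO)[CH2:9]1`, and the hydrogen member is `C[N+:4](=[CH2:2])[CH2-:5].C[C:3](CO)=[CH2:9]>>C[N:4]1[CH2:2][CH2:9][C@:3](C)(CO)[CH2:5]1`. In both, the chain C2, N4, C5 meets the alkene carbons C9 and C3 of `[CH2:9]=[C:3](C)CO`. We see a methyl group on N4, a methyl and a hydroxymethyl group on C3, and two hydrogens each on C9 and C5. The new bonds are C2-C9 and C5-C3, and the product of each member holds a ring of five atoms.

The one change sits at C2, an atom that gains a bond: an ethyl group in one member, a hydrogen in the other.

The forecaster reasoned that an ethyl group on C2 would push a little electron density into the ylide and make it slightly more reactive. The forecaster also expected the ethyl group to stabilise the ylide as a reactant. The group would also sit on a carbon that would have to pyramidalize and form a bond. The forecaster judged that these penalties would outweigh the electronic gain. The forecaster concluded that the hydrogen member would have the lower barrier and ventured a size for the gap.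

The setting, unless another is named: electronic energy, ωB97M-V/def2-TZVP//B3LYP-D3(BJ)/def2-SVP, the gas phase, with a barrier measured from the separated molecules. The blind forecast that the hydrogen member would have the lower barrier holds: the barrier in electronic energy above the separated molecules at ωB97M-V/def2-TZVP//B3LYP-D3(BJ)/def2-SVP in the gas phase for the hydrogen member, 0.2 kcal/mol, is lower than that for the ethyl member, 2.9 kcal/mol. As for the size of the gap, the blind forecast of 2.5 kcal/mol for the gap by which the hydrogen member would lie below the other, both barriers taken in electronic energy above the separated molecules at ωB97M-V/def2-TZVP//B3LYP-D3(BJ)/def2-SVP in the gas phase, came out 0.2 kcal/mol too small, which counts as a hit. Read from member to member, the barrier in electronic energy above the separated molecules at ωB97M-V/def2-TZVP//B3LYP-D3(BJ)/def2-SVP in the gas phase of the ethyl member lies 2.7 kcal/mol above that of the hydrogen member.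

Now we look at the two transition states, beginning at the changed atom with C2-C9 and turning then to C5-C3. The ethyl member has 2.51 Å for C2-C9 and 2.45 Å for C5-C3 at the transition state of the ethyl member, and the hydrogen member has 2.52 Å for C2-C9 and 2.49 Å for C5-C3 at the transition state of the hydrogen member. Taking C5-C3 on its own, C5-C3 at the transition state of the hydrogen member, 2.49 Å, is longer than that bond at the transition state of the ethyl member, 2.45 Å.

The bond orders are of Wiberg's kind, in the IAO basis, at B3LYP-D3(BJ)/def2-SVP. Setting the two members side by side, the two members are about the same in the C2-C9 distance, the mean share of their change in bond order that the two forming bonds have made and the synchronicity, all at the transition state. At the transition state of the hydrogen member, C2-C9 and C5-C3 are about equally far along, and at the transition state of the ethyl member, C5-C3 and C2-C9 are about equally far along. On the position along the path, the transition state is early in both members.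

We still have to see where the step ends: the reaction energy in electronic energy between the separate, relaxed molecules of the two sides at ωB97M-V/def2-TZVP//B3LYP-D3(BJ)/def2-SVP in the gas phase for the hydrogen member, -76.6 kcal/mol, is lower than that for the ethyl member, -73.2 kcal/mol. One more pair of barriers goes on the board: the barrier in electronic energy above the separated molecules at B3LYP-D3(BJ)/def2-SVP in the gas phase for the hydrogen member, -2.7 kcal/mol, and that for the ethyl member, -2.0 kcal/mol, are about the same.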